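Problem. Consider the step `[H]/N=[CH:2]/OC[C:6](=O)[NH2:5]>>[H]/N=[C:2]1/OC[C:6]1=O.[NH3:5]`, in which an open chain gives a four-membered ring and ammonia. How high is the barrier, and what are the lengths of the four changing bonds at the transition state? On the convention: energies are given in enthalpy at B97-D3/def2-mSVP in the gas phase, unless something else is named, and a barrier is counted from the reactant as the data set optimised it. The energies at B97-D3/def2-mSVP are those of the data set of Grambow, Pattanaik and Green; the set checked that the motion of the imaginary mode fits the bonds that change and reports no path followed down from the saddle point; bond orders, charges and any energy named at B3LYP-D3(BJ)/def2-SVP are ours, on the data set's geometries.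

Solution. The structures as drawn settle which bonds change. In the reactant, C2 is the imidate carbon: it carries H2, a double bond to the imine nitrogen and the ether oxygen. That oxygen is joined through a methylene group to C6, the amide carbonyl carbon, which carries N5 with its two hydrogens. In the product, C2 and C6 are bonded, so a ring of two carbons, the oxygen and the methylene carbon is present, and N5 holds the former H2 as ammonia. Hence C6-C2 forms and N5-H2 forms, while C2-H2 breaks and N5-C6 breaks. The four reacting atoms C2, H2, N5 and C6 make a ring of four atoms at the saddle point.

What are the four distances there? As reference marks the calculation gives C2-H2 measuring 1.10 Å in the reactant as the data set optimised it and N5-C6 measuring 1.36 Å. At the saddle point it gives 2.41 Å for C6-C2 and 1.13 Å for N5-H2 and 1.68 Å for C2-H2 and 1.63 Å for N5-C6 at the transition state. The mode of the saddle point has a single imaginary frequency of 920i cm-1.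

How far has each bond come? For this question, by bond order is meant the Wiberg bond order in the IAO basis, by charge the IAO charge, at B3LYP-D3(BJ)/def2-SVP on the data set's geometries. For the hydrogen transfer the calculation gives that C2-H2 has made 73% of its change in bond order at the transition state, and that N5-H2 has made 64% of its change in bond order. For the heavy atoms it gives that N5-C6 has made 42% of its change in bond order, and that C6-C2 has made 17% of its change in bond order. Across the two groups, C2-H2 is further along than N5-C6 at the transition state, and at the transition state, C6-C2 is less advanced than N5-H2. Where does the saddle point stand between the two sides? By the calculation, on average the four forming and breaking bonds stand at 49% of their change in bond order at the transition state, and this is a central transition state.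

Does charge build up on the carbon that gives away its hydrogen? The calculation gives a charge of 0.23 e on C2 in the reactant as the data set optimised it and a charge of -0.07 e on C2 at the transition state.

How high is the barrier? The calculation gives a 74.1 kcal/mol barrier in enthalpy at B97-D3/def2-mSVP in the gas phase (above the reactant as the data set optimised it). What does the product side cost? The calculation gives a reaction energy of 33.0 kcal/mol in enthalpy at B97-D3/def2-mSVP in the gas phase (between the two sides as the data set optimised them). For the back reaction it gives a reverse barrier of 41.0 kcal/mol in enthalpy at B97-D3/def2-mSVP in the gas phase (above the products as the data set optimised them together, as one complex).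

Answer: a barrier of 74.1 kcal/mol in enthalpy at B97-D3/def2-mSVP in the gas phase (above the reactant as the data set optimised it); C6-C2 at 2.41 Å and N5-H2 at 1.13 Å and C2-H2 at 1.68 Å and N5-C6 at 1.63 Å at the transition state.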